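`COC(=O)[C:4](C#N)=[N+:1]=[N-:9].COC[C:6]#[CH:7]`

Two groups sit on C4, the carbon of the diazo compound that carries N1 and N9: a methyl ester group and a cyano group, as the reaction shows: `COC(=O)[C:4](C#N)=[N+:1]=[N-:9].COC[C:6]#[CH:7]>>COC[C:6]1=[CH:7][C@:4](C#N)(C(=O)OC)[N:1]=[N:9]1`. As drawn, from left to right, this step is a 1,3-dipolar cycloaddition of a diazo compound to an alkyne. In the diazo compound, C4 bears no hydrogen: its four bonds go to the carbon of the ester group, to the carbon of the cyano group and, as a double bond, to N1. N1 carries the formal positive charge and the terminal N9 the formal negative charge, and a double bond joins the two. The alkyne has a terminal end: C7 bears one hydrogen besides its triple bond to C6, while C6 bears a methoxymethyl group, so a methylene carbon stands next to C6 and the ether oxygen one atom further out. Two new bonds form between the two molecules: C4-C7 forms between the diazo carbon and the hydrogen-bearing alkyne carbon, and N9-C6 forms between the terminal nitrogen and the alkyne carbon with the methoxymethyl group. Within the reactants, C4-N1 drops to a single bond and C7-C6 drops to a double bond. N1-N9 is drawn as a double bond on both sides of the arrow. At the saddle point the reacting atoms C4, C7, C6, N9 and N1 form a ring of five atoms. The drawn product carries no formal charges and is a ring of five atoms with two double bonds, one between C6 and C7 and one between N1 and N9. Read around that ring, the atoms run C4, C7, C6, N9, N1 and back to C4. The ester and cyano groups stay on C4, which is drawn as a stereocentre with four different neighbours. The methoxymethyl group stays on C6, and C7 keeps its hydrogen. At B3LYP-D3(BJ)/def2-SVP in the gas phase: electronic energies, counted from the complex of the two partners; a bond's progress is the share made of its change in Wiberg bond order between the path's two ends. The step has a barrier of 23.4 kcal/mol and a reaction energy of -32.5 kcal/mol. At the saddle point C4-C7 measures 2.22 Å (bond order 0.30) and N9-C6 measures 2.18 Å (bond order 0.31). The 233 steps of its class, computed alike, have a median of 27% for how far the two forming bonds have come at the saddle point, and eight of ten lie between 23% and 30%; here it is 29% on the mean: this step lies at the upper edge of that span, within a point of its end. Cut in two at their median reaction energy, -44.0 kcal/mol, these steps part so: the more downhill half has its saddle points at a median of 25%, the other half at 28%: in this class the bonds have come less far at the saddle points of the more downhill steps; this step is of the less downhill half. Three classes, computed alike and ordered by their median reaction energies, each with that median and, behind it, the median of how far the bonds have come at its saddle points: this step's own class, 233 steps: -44.0 kcal/mol, 27%; 66 steps of the kind a transfer of two hydrogens from formic acid to a carbonyl group, drawn as one step: -17.7 kcal/mol, 42%; 32 steps of the kind a [2+2] cycloreversion of a cyclobutanone to a ketene and an alkene: +22.7 kcal/mol, 52%. In this step's class the bonds have come within 4 points of the class's median in eight of ten or more of the steps: so much to allow for on a next step of the class; less far the more downhill that next step is.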